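`c1ccc(CC[C:2]#[CH:3])cc1.C[S:1][OH:8]`

Start with what is on the reacting atoms. The alkyne carbon C3 carries a hydrogen and C2 carries a two-carbon chain ending in a phenyl ring; on the partner, S1 carries a methyl group and O8, and O8 carries H8. Drawn out, the step is `c1ccc(CC[C:2]#[CH:3])cc1.C[S:1][OH:8]>>C[S@:1](/[CH:3]=[CH:2]/CCc1ccccc1)=[O:8]`. The step drawn here, read from left to right, is a syn addition of a sulfenic acid to an alkyne over five centres, giving the vinyl sulfoxide.

On the right-hand side S1 sits on C3, the former H8 sits on C2, and O8 stays on S1 as the sulfoxide oxygen. The chain on C2 and the methyl group on S1 stay where they are. Reading the two sides against each other, C2-H8 forms, C3-S1 forms and O8-H8 breaks. So two bonds form and one breaks, and H8 goes from oxygen to carbon. The triple bond between C2 and C3 is drawn as a double bond on the right, and so is the single bond between S1 and O8.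

Now follow the path from the reactant end. What follows is electronic energy at B3LYP-D3(BJ)/def2-SVP in the gas phase wherever nothing else is named, with each barrier counted from the complex of the two partners. Bond orders are Wiberg bond orders in the IAO basis. The path has a single stage.

Where along the way does the transition state lie? The transition state is reached at 43% of the stretch of the path in which the bonds change. In the calculation, H8 is the atom to watch there, along with O8, C2, C3 and S1: once 43% of the stretch of the path in which the bonds change lies behind, the electronic energy at B3LYP-D3(BJ)/def2-SVP in the gas phase has come to 19.3 kcal/mol above the complex of the two partners; C2-H8 measures 1.44 Å (bond order 0.36), C3-S1 measures 2.35 Å (0.40), O8-H8 measures 1.17 Å (0.51).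

How high does that saddle point stand? The calculation gives a 19.3 kcal/mol barrier above the complex of the two partners, in electronic energy at B3LYP-D3(BJ)/def2-SVP in the gas phase. The same saddle point also carries a 22.4 kcal/mol barrier above the complex of the two partners, in electronic energy at ωB97M-V/def2-TZVP//B3LYP-D3(BJ)/def2-SVP in the gas phase.

How far have the three bonds moved at the transition state? At the transition state the three forming and breaking bonds stand, on average, at 41% of their change in bond order; under 40% counts as early and over 60% as late, so it is central; the per cent of the stretch measures something else, the place on the way. Do O8-H8 and C2-H8 change together, or one after the other? Along the path O8-H8 and C2-H8 change together. Is either of those two bonds ahead at the transition state? At the transition state, O8-H8 and C2-H8 are about equally far along. Where does C3-S1, the bond from sulfur to carbon, stand on the way? C3-S1 is half changed at 45% of the stretch of the path in which the bonds change.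

Then back to the same atoms, O8, H8, C2, C3 and S1: once 74% of the stretch of the path in which the bonds change lies behind, the electronic energy at B3LYP-D3(BJ)/def2-SVP in the gas phase has come to 2.1 kcal/mol above the complex of the two partners; C2-H8 measures 1.11 Å (bond order 0.81), C3-S1 measures 2.09 Å (0.73), O8-H8 measures 1.71 Å (0.10).

From the point at 74% of that stretch the energy has 17.6 kcal/mol yet to fall to the minimum at the product end of the path. For the step the calculation reports a -15.5 kcal/mol reaction energy between the minima at the two ends of the path, in electronic energy at B3LYP-D3(BJ)/def2-SVP in the gas phase. Oxidised sulfur needs a larger basis than def2-SVP. With the geometries unchanged, a better level, ωB97M-V/def2-TZVP, gives this step a reaction energy of -23.8 kcal/mol.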